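`C[C:8](Cl)=[C:7]=O.C[C:6](Cl)=[C:1]=O`

Read the structures as drawn before asking anything else. In the fluoro member `CC(Cl)=C=O` meets `C[C:6](F)=[C:1]=O`; in the chloro member `CC(Cl)=C=O` meets `CC(Cl)=C=O`. C8 carries a methyl group and a chlorine in both members, and C6 carries a methyl group and the one group that varies, fluorine or chlorine. The bonds C8-C1 and C7-C6 form, while C8-C7 and C6-C1 drop to single bonds. The product is a four-membered ring carrying two ketone groups. The varied group stands directly on C6, an atom that gains a bond, and C1 stands next to it.

Does that one swap touch the barrier, and in which direction? The forecaster reasoned that the lone pairs of fluorine would feed the ketene pi system better than those of chlorine and would make C6 a better nucleophile toward C7, though that last claim is probably mistaken, since such donation pushes density toward the far carbon, C1, rather than onto C6. It also reasoned that the inductive pull of fluorine would make C1 more electrophilic and would ease the closing of C8-C1. The forecaster thought that fluorine would sit uncomfortably on the terminal carbon of the cumulated system, which would place that reactant somewhat higher. The forecaster judged the polarizability of chlorine a minor counterweight. The forecaster concluded that the fluoro pair would have the lower barrier, and it guessed a size for the gap.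

Barriers are counted from the separated molecules; unless something else is named they are given in electronic energy, in the gas phase, at ωB97M-V/def2-TZVP//B3LYP-D3(BJ)/def2-SVP. The blind forecast that the fluoro member would have the lower barrier holds: the barrier in electronic energy above the separated molecules at ωB97M-V/def2-TZVP//B3LYP-D3(BJ)/def2-SVP in the gas phase for the fluoro member, 6.8 kcal/mol, is lower than that for the chloro member, 12.1 kcal/mol. On the size of the gap, the blind forecast of 1.5 kcal/mol for the gap by which the fluoro member would lie below the other, both barriers taken in electronic energy above the separated molecules at ωB97M-V/def2-TZVP//B3LYP-D3(BJ)/def2-SVP in the gas phase, came out 3.8 kcal/mol too small. Set one against the other, the barrier in electronic energy above the separated molecules at ωB97M-V/def2-TZVP//B3LYP-D3(BJ)/def2-SVP in the gas phase of the fluoro member lies 5.3 kcal/mol below that of the chloro member.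

Barrier heights alone say nothing of what happens at the saddle point. What has to be known next is how the two forming bonds stand in each member. The bond orders are of Wiberg's kind, in the IAO basis and the charges are IAO charges, at B3LYP-D3(BJ)/def2-SVP. The varied group sits on C6, and C7-C6 is the forming bond at that atom. Has it come as far as C8-C1? At the transition state of the fluoro member, C8-C1 is further along than C7-C6, and at the transition state of the chloro member, C8-C1 is further along than C7-C6. Do the members differ in the progress of those bonds, or at C8 and C7? The two members are about the same in the share of its change in bond order that C8-C1 has made, the share of its change in bond order that C7-C6 has made, the charge on C8 and the charge on C7, all at the transition state. As for the place on the path, the transition state is early in both members.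

The atoms that the swap touches directly come next. C6 bears the varied group: what charge does it have in each member? The charge on C6 at the transition state of the chloro member, -0.19 e, is more negative than that at the transition state of the fluoro member, 0.10 e. C1 stands next to it, and the same question applies there. The charge on C1 at the transition state of the fluoro member, 0.26 e, is more negative than that at the transition state of the chloro member, 0.29 e.

Where does each step end, once the ring has closed? The reaction energy in electronic energy between the separate, relaxed molecules of the two sides at ωB97M-V/def2-TZVP//B3LYP-D3(BJ)/def2-SVP in the gas phase for the chloro member, -37.0 kcal/mol, is higher than that for the fluoro member, -41.2 kcal/mol.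

A sceptic still has to ask how much of the barrier picture hangs on the method. What do the barriers come to at the level used for the geometries? The barrier in electronic energy above the separated molecules at B3LYP-D3(BJ)/def2-SVP in the gas phase for the fluoro member, 1.5 kcal/mol, is lower than that for the chloro member, 6.8 kcal/mol.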